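The question is how high the barrier of the step `CO[C@H:3]([CH2:6][CH:7]=[CH2:9])[C:5](F)=[CH2:4]>>CO/[CH:3]=[C:5](\F)[CH2:4][CH2:9][CH:7]=[CH2:6]` stands, and from which zero, at which level and in which medium that height is counted. C3 carries a methoxy group and is bonded to C5, which carries a fluorine and stands in a double bond to C4. C3 also holds an arm of three carbons through C6, and that arm ends in the double bond between C7 and C9. As drawn, C9-C4 forms and C6-C3 breaks. C7-C6 rises to a double bond and C3-C5 rises to a double bond, while C9-C7 drops to a single bond and C5-C4 drops to a single bond.

The step drawn here, read from left to right, is a Cope rearrangement.

The reacting atoms form a ring of six atoms, and the shape of the transition state is the boat. The forecaster reasoned that the boat arrangement should add a penalty over a chair. The methoxy group on C3 should weaken C6-C3 and bring the barrier down. In the product, the methoxy group and the fluorine sit on the two carbons of the new double bond between C3 and C5. The forecaster reasoned that the oxygen should stabilise that double bond, and it reasoned that the alkenes should gain in substitution. The step should therefore release energy.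

Here the level is ωB97M-V/def2-TZVP//B3LYP-D3(BJ)/def2-SVP in the gas phase, energies are told in electronic energy and a barrier is measured from the reactant at its lowest located minimum, save where something else is named. The saddle point stands at a barrier of 48.3 kcal/mol at ωB97M-V/def2-TZVP//B3LYP-D3(BJ)/def2-SVP in the gas phase, in electronic energy, above the reactant at its lowest located minimum. The blind forecast of 36.0 kcal/mol for the barrier in electronic energy above the reactant at its lowest located minimum at ωB97M-V/def2-TZVP//B3LYP-D3(BJ)/def2-SVP in the gas phase turned out 12.3 kcal/mol too low. A second starting point gives a barrier of 41.9 kcal/mol at ωB97M-V/def2-TZVP//B3LYP-D3(BJ)/def2-SVP in the gas phase, in electronic energy, above the minimum at the reactant end of the path.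

Across the levels on these geometries, on the geometries optimised at B3LYP-D3(BJ)/def2-SVP, the saddle point's and those of the minima on both sides, the barrier in electronic energy above the reactant at its lowest located minimum in the gas phase comes to 40.2 kcal/mol at B3LYP-D3(BJ)/def2-SVP, 47.8 kcal/mol at ωB97X-D/6-311+G(d,p), 48.2 kcal/mol at ωB97X-D/def2-SVP and 48.3 kcal/mol at ωB97M-V/def2-TZVP. The level of the geometries is the reference for two shifts. In one comparison, going from B3LYP-D3(BJ)/def2-SVP to ωB97X-D/def2-SVP//B3LYP-D3(BJ)/def2-SVP, in electronic energy in the gas phase, raises the barrier, counted from the reactant at its lowest located minimum, by 8.0 kcal/mol. In the other, going from B3LYP-D3(BJ)/def2-SVP to ωB97X-D/6-311+G(d,p)//B3LYP-D3(BJ)/def2-SVP, in electronic energy in the gas phase, raises the barrier, counted from the reactant at its lowest located minimum, by 7.6 kcal/mol.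

Two continuum media remain, each under two models. For the first medium, at B3LYP-D3(BJ)/def2-SVP, in electronic energy, a conductor-like polarizable continuum model of acetonitrile in place of the gas phase moves the barrier, counted from the reactant at its lowest located minimum, by 0.6 kcal/mol: the two values count as about the same. With its second model, at B3LYP-D3(BJ)/def2-SVP, in electronic energy, the SMD (solvation model based on density) continuum model of acetonitrile in place of the gas phase lowers the barrier, counted from the reactant at its lowest located minimum, by 1.1 kcal/mol. For the other medium, at B3LYP-D3(BJ)/def2-SVP, in electronic energy, a conductor-like polarizable continuum model of toluene in place of the gas phase moves the barrier, counted from the reactant at its lowest located minimum, by 0.3 kcal/mol: the two values count as about the same. With its second model, at B3LYP-D3(BJ)/def2-SVP, in electronic energy, the SMD (solvation model based on density) continuum model of toluene in place of the gas phase moves the barrier, counted from the reactant at its lowest located minimum, by 0.6 kcal/mol: the two values count as about the same.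

The path ends with a reaction energy of -2.7 kcal/mol at ωB97M-V/def2-TZVP//B3LYP-D3(BJ)/def2-SVP in the gas phase, in electronic energy, between the minima at the two ends of the path. The geometries' own level gives a reaction energy of -4.4 kcal/mol at B3LYP-D3(BJ)/def2-SVP in the gas phase, in electronic energy, between the minima at the two ends of the path. Another count gives a reaction energy of 2.9 kcal/mol at ωB97M-V/def2-TZVP//B3LYP-D3(BJ)/def2-SVP in the gas phase, in electronic energy, between the reactant and the product, each at its lowest located minimum. The blind forecast of -9.0 kcal/mol for the reaction energy in electronic energy between the reactant and the product, each at its lowest located minimum at ωB97M-V/def2-TZVP//B3LYP-D3(BJ)/def2-SVP in the gas phase turned out 11.9 kcal/mol too low.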